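`C[Si-:8](C)[S@H+:7]CCC1CCC1`

Two methyl groups sit on the silicon atom Si8 and a two-carbon chain on the sulfur atom S7 in the reaction `C[Si-:8](C)[S@H+:7]CCC1CCC1>>C[SiH:8](C)[S:7]CCC1CCC1`. That chain ends in a four-membered carbon ring. As drawn, from left to right, this step is a shift of a hydrogen from sulfur to silicon in the Lewis adduct of a silylene with a single thiol molecule, the second half of the insertion into the S-H bond, computed in the gas phase.

What is the molecule on the left? It is the adduct itself, one species with silicon and sulfur joined by the bond Si8-S7. Its drawing carries two formal charges, a negative one on Si8 and a positive one on S7. Three bonds are drawn at each of these atoms, and the hydrogen H7 sits on S7. Si8 holds no hydrogen here.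

What is the molecule on the right? It is again one species, made of the same atoms, and it carries no formal charge at all. Four bonds are drawn at Si8, one of them to H7, and two at S7, which holds no hydrogen.

Which bonds differ between the two sides? One forms and one breaks, and the hydrogen H7 is the atom they share. The new bond is Si8-H7, between silicon and the hydrogen. The bond that is gone is S7-H7, between sulfur and that same hydrogen.

In this class one molecule becomes another; both reaction energies are taken between the reactant and the product, each at its lowest located minimum, the reactant side's energy being taken off the product side's; the geometries, the harmonic frequencies and the energies all come from one level, B3LYP-D3(BJ)/def2-SVP in the gas phase. This step's reaction energy is -53.5 kcal/mol in electronic energy and -52.5 kcal/mol with zero-point energy: a correction of +1.0 kcal/mol.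

Zero-point energy is what vibrations hold even at absolute zero, and the correction is its change from the reactant side to the product side; as many molecules leave as entered, and what changes is how stiff the vibrations are. Whatever the class, over 17,607 computed steps in which one molecule becomes another, the largest with 26 non-hydrogen atoms, the correction has a median of 0.0 kcal/mol, and four in five lie between -0.9 kcal/mol and +1.9 kcal/mol; so the rule by the count of molecules reads, for a step of no known class: its electronic reaction energy unchanged, with 1.9 kcal/mol as the margin.

Within the class, over 141 counted steps, the correction has its median at +0.8 kcal/mol; +0.7 kcal/mol to +1.0 kcal/mol holds four of five; this step lies at the upper end of that range. The class's own rule puts the reaction energy with zero-point energy of a further step of the class at its electronic reaction energy plus 0.8 kcal/mol, margin 0.2 kcal/mol, that range's farthest reach from its median, which covers at least four in five of the counted steps; what the margin covers is the correction's spread, not the error of a reaction energy.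

Worked on this step, the rule by the count of molecules keeps -53.5 kcal/mol; the calculation has -52.5 kcal/mol; the two lie 1.0 kcal/mol apart, inside the count's margin of 1.9 kcal/mol. The class's rule, worked likewise: -53.5 kcal/mol plus 0.8 kcal/mol gives -52.7 kcal/mol, and that lies 0.2 kcal/mol from the computed -52.5 kcal/mol, inside the class's margin of 0.2 kcal/mol; here the class's rule comes nearer.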